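In the reactant, `Clc1ccc([C:3]2=[CH:4][CH:1]=[CH:5][CH2:8][S:9]2)cc1`, C3 carries a para-chlorophenyl group and stands next to sulfur S9, while the other neighbour of S9, C8, is a methylene carbon with two hydrogens on it. The product is `Clc1ccc([C:3](/[CH:4]=[CH:1]\[CH:5]=[CH2:8])=[S:9])cc1`. As drawn, from left to right, this step is a six-electron ring opening of a 2H-thiopyran, in which the bond from sulfur to the saturated ring carbon breaks, to an open-chain thiocarbonyl compound with a cis middle double bond. The reactant's ring holds five carbons and one sulfur, with double bonds drawn at C4-C3 and C5-C1. S9 is bonded to two carbons, C3 and C8, and C4, C1 and C5 each bear one hydrogen. Going from left to right, the bond S9-C8 is lost, and no new bond joins atoms that were apart. The other changes lie between atoms that are already bonded. S9-C3 rises to a double bond, C8-C5 rises to a double bond, and C1-C4 rises to a double bond. C4-C3 drops to a single bond, and C5-C1 drops to a single bond. The product is an open chain that runs from S9 through C3, C4, C1 and C5 to C8. Its sulfur is bonded to one carbon, C3, and its C8 is a terminal methylene carbon. A reaction energy is the difference between the reactant and the product, each at its lowest located minimum; all energies are electronic energies in the gas phase; one set of geometries, optimised at B3LYP-D3(BJ)/def2-SVP, serves both levels. From B3LYP/def2-SVP to B3LYP-D3(BJ)/def2-SVP this step's reaction energy goes from 13.9 kcal/mol to 15.5 kcal/mol: a shift of +1.6 kcal/mol. Among the 290 steps counted for this class, the median shift is +2.7 kcal/mol and eight of ten fall between +1.4 kcal/mol and +4.0 kcal/mol; this step, one of those counted, lies inside that span. For a further step of this class, the class's rule gives that step's reaction energy at B3LYP-D3(BJ)/def2-SVP as the one at B3LYP/def2-SVP plus 2.7 kcal/mol, allowing 1.3 kcal/mol (how far that span reaches from its median); what the margin covers is the shift's spread among the counted steps, not the error of either level. Applied to this step, the rule turns 13.9 kcal/mol into 16.6 kcal/mol (plus 2.7 kcal/mol); at B3LYP-D3(BJ)/def2-SVP the calculation gives 15.5 kcal/mol, a gap of 1.1 kcal/mol, inside the margin.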